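Which groups sit on the reacting atoms? The drawing of the step carries them: `c1ccc([C:3]#[N+:6][S-:2])cc1.C[C:7]#[C:9]C(F)(F)F>>C[c:7]1[c:3](-c2ccccc2)[n:6][s:2][c:9]1C(F)(F)F`.

The step drawn here, read from left to right, is a 1,3-dipolar cycloaddition of a nitrile sulfide to an alkyne.

What stands on the left side? Two molecules stand there. The nitrile sulfide `[S-:2][N+:6]#[C:3]c1ccccc1` has its reacting atoms at the two ends of the chain of C3, N6 and S2. A phenyl group sits on C3, N6 carries a positive formal charge and S2 carries a negative one. The alkyne `C[C:7]#[C:9]C(F)(F)F` has C7 and C9 as its two alkyne carbons, and its two ends differ: a methyl group sits on C7 and a trifluoromethyl group sits on C9.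

What stands on the right side? One molecule stands there, `Cc1c(-c2ccccc2)nsc1C(F)(F)F`. It holds a five-membered ring of three carbons, one nitrogen and one sulfur, and it is drawn with no formal charge.

Which bonds are new? Two bonds form, each linking one molecule of the left side to the other. C3-C7 joins the carbon bearing the phenyl group to the carbon bearing the methyl group. S2-C9 joins the sulfur end of the nitrile sulfide to the carbon bearing the trifluoromethyl group. These two new bonds close the ring.

Which bonds are gone? No bond breaks in the drawing. C3-N6 and C7-C9 are triple bonds on the left and ring bonds on the right, between the same atoms.

Geometries, harmonic frequencies and energies are all computed at B3LYP-D3(BJ)/def2-SVP in the gas phase; in this class two molecules become one; a reaction energy here is the product side's energy less the reactant side's, taken between the separate, relaxed molecules of the two sides.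

For this step the calculation gives a reaction energy of -77.6 kcal/mol in electronic energy and of -73.7 kcal/mol with zero-point energy: its correction is +3.9 kcal/mol.

The correction is a change in zero-point energy, the energy that every vibration keeps even at absolute zero: two molecules end as one, so free motion has turned into further vibrations, and the product side holds more zero-point energy.

Across all classes, over 22,029 computed steps in which two molecules become one (none larger than 28 non-hydrogen atoms), the middle one of the corrections is +4.5 kcal/mol; four in five stay between +3.4 kcal/mol and +5.6 kcal/mol; a step of an unknown class can go by this: add 4.5 kcal/mol to its electronic reaction energy, give or take 1.1 kcal/mol. That margin comes from the classes counted, most of them cycloadditions, and holds less often outside them.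

Set apart as this class, 396 counted steps show a median correction of +4.1 kcal/mol, with +3.6 kcal/mol to +4.8 kcal/mol for four in five; the step told here stands inside that range.

The finer rule puts the reaction energy with zero-point energy of a further step of the class at its electronic reaction energy plus 4.1 kcal/mol, margin 0.7 kcal/mol (how far that range reaches from its median); the margins told here describe the correction's spread, not the reaction energy's accuracy.

Here the rule by the count of molecules yields -73.1 kcal/mol and the calculation -73.7 kcal/mol: a gap of 0.6 kcal/mol, inside that rule's margin of 1.1 kcal/mol.

By the class's median, -77.6 kcal/mol plus 4.1 kcal/mol, the estimate for this step is -73.5 kcal/mol: a gap of 0.2 kcal/mol to the computed -73.7 kcal/mol, inside the class's margin of 0.7 kcal/mol; here the class's rule comes nearer.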